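`C[Si](C)(C)[C:7]1=[CH:1][C:5](C)(C)[S:8][CH:9]=[CH:2]1>>C[Si](C)(C)/[C:7]([CH:1]=[C:5](C)C)=[CH:2]/[CH:9]=[S:8]`

`C[C:5]1(C)[CH:1]=[C:7](c2cc(F)cc(F)c2)[CH:2]=[CH:9][S:8]1>>C[C:5](C)=[CH:1]/[C:7](c1cc(F)cc(F)c1)=[CH:2]\[CH:9]=[S:8]`

Each of the two reactions drawn here, read from left to right, is a six-electron ring opening of a 2H-thiopyran, in which the bond from sulfur to the saturated ring carbon breaks, to an open-chain thiocarbonyl compound with a cis middle double bond.

The single change between the two structures is the group on C7: a trimethylsilyl group, bonded through silicon, in the trimethylsilyl member, and a 3,5-difluorophenyl group, bonded through a ring carbon and with fluorine on both positions meta to that carbon, in the 3,5-difluorophenyl member. Each reactant is a six-membered ring of one sulfur atom and five carbon atoms, with two double bonds in it. Going round the ring, S8 is bonded to C5, which carries two methyl groups; C5 is bonded to C1, C1 is double-bonded to C7, C7 is bonded to C2, C2 is double-bonded to C9, and C9 is bonded back to S8. C1, C2 and C9 each carry one hydrogen. In both members one bond breaks, S8-C5, and no bond forms. S8-C9 rises to a double bond, C5-C1 rises to a double bond and C7-C2 rises to a double bond; C1-C7 drops to a single bond and C2-C9 drops to a single bond. C7 is at neither end of the breaking bond: it lies two bonds from C5 and three from S8, and its two ring bonds are among those that change order. Each product is an open chain with S8 as a terminal thiocarbonyl sulfur on C9; at the other end of the chain, C5 is double-bonded to C1 and keeps its two methyl groups.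

One set of geometries, from B3LYP-D3(BJ)/def2-SVP, serves both kinds of energy, and the harmonic frequencies come from there too; either member's barrier starts from the reactant at its lowest located minimum; which barrier is the lower is said only for gaps over 1.0 kcal/mol; the level and the medium stay the same throughout: B3LYP-D3(BJ)/def2-SVP, in the gas phase; the free energies are for 298.15 K, each molecule taken as an ideal gas at 1 atm. In electronic energy one finds a barrier of 23.7 kcal/mol for the trimethylsilyl member and of 21.6 kcal/mol for the 3,5-difluorophenyl member: the two lie 2.1 kcal/mol apart, and the 3,5-difluorophenyl member has the lower barrier. The trimethylsilyl member comes to a barrier of 21.8 kcal/mol in free energy, the 3,5-difluorophenyl member to one of 20.1 kcal/mol; the gap is 1.7 kcal/mol, and the lower barrier is the 3,5-difluorophenyl member's. The trimethylsilyl member's barrier moves by -1.9 kcal/mol from electronic energy to free energy, the 3,5-difluorophenyl member's by -1.5 kcal/mol; taken as the 3,5-difluorophenyl member's barrier less the trimethylsilyl member's, the gap is -2.1 kcal/mol in electronic energy and -1.7 kcal/mol in free energy, a move of 0.4 kcal/mol. With 263 pairs of 242 reactions of this class counted, barriers move by 1.6 kcal/mol in the median, gaps by 0.2 kcal/mol, each taken without its sign; in eight of ten pairs the gap moves by 0.7 kcal/mol at most; where the gap is called in electronic energy, in 160 pairs, the order holds in free energy in 150, turns in none and is too close to call in 10; this pair is among those counted. With a further pair of the class in view, what the gap is in electronic energy serves as the estimate in free energy, and 0.7 kcal/mol is what eight of ten keep within; the barriers themselves move at least twice as far: 1.6 kcal/mol in the median against 0.2 kcal/mol; the 0.7 kcal/mol comes from the spread of the gaps' moves and holds nothing of the error of the harmonic treatment. Worked on this pair: a move of 0.4 kcal/mol, within the 0.7 kcal/mol that eight of ten keep; and the order stands: the lower barrier is the 3,5-difluorophenyl member's in electronic energy and in free energy.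

How often such an estimate holds was counted on some computed cases of the class; for further cases it may hold less often.

Outside that comparison, on the same geometries, the more reliable ωB97M-V/def2-TZVP gives electronic barriers of 32.1 kcal/mol for the trimethylsilyl member and 30.2 kcal/mol for the 3,5-difluorophenyl member.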